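The bonds to be made and broken are read from the named atoms of the reaction as drawn: `[BH3-:8][NH3+:6].C[C:5](C)=[N:3]c1cccc(F)c1>>[BH2:8][NH2:6].C[CH:5](C)[NH:3]c1cccc(F)c1`. The step drawn here, read from left to right, is a transfer of two hydrogens from an amine borane to an imine. Two bonds form, H6-N3 and H8-C5, and two break, H6-N6 and B8-H8. The amine borane `[BH3-:8][NH3+:6]` is a boron bonded to a nitrogen, with a formal negative charge on B8 and a formal positive charge on N6; B8 carries three hydrogens, H8 among them, and N6 carries three, H6 among them. The imine `C[C:5](C)=[N:3]c1cccc(F)c1` has its double bond between C5 and N3. C5 bears two methyl groups, and N3 bears a phenyl ring with a fluorine meta to the ring carbon bonded to N3. H8 passes from B8 to C5, and H6 passes from N6 to N3, one hydrogen from each end of the amine borane. C5-N3 drops to a single bond. In the product `C[CH:5](C)[NH:3]c1cccc(F)c1`, an amine, C5 carries the former H8 and both methyl groups, and N3 carries the former H6 and the fluorinated ring. The other product, `[BH2:8][NH2:6]`, has two hydrogens on B8 and two on N6, and neither atom carries a formal charge. Each barrier stands above the separated molecules; one level serves throughout, B3LYP-D3(BJ)/def2-SVP, and the energies are electronic; the structures are the gas-phase ones throughout, and a solvent model is laid on them in single-point calculations. For this step the calculation gives a barrier of 5.3 kcal/mol in the gas phase and of 11.4 kcal/mol in a conductor-like polarizable continuum model of toluene: a change of +6.1 kcal/mol. Looking at all 117 counted steps of this class, the shift of the barrier has +5.2 kcal/mol as its median and +3.7 kcal/mol to +6.1 kcal/mol as the span of eight in ten; this step is one of the counted; it lies at the upper edge of that span. As for a further step of this class, to get the barrier in the conductor-like model of toluene, add 5.2 kcal/mol to the one in the gas phase, the margin being 1.5 kcal/mol (so far does the span reach from its median); the margin speaks of the shift alone and leaves open whether the continuum model is right. On the present step 5.3 kcal/mol plus 5.2 kcal/mol comes out at 10.5 kcal/mol; the calculation in the conductor-like model of toluene gives 11.4 kcal/mol, so that 0.9 kcal/mol lies between the two, inside the margin; without the 5.2 kcal/mol of the rule the gap is 6.1 kcal/mol. This step's gas-phase barrier is better taken from ωB97M-V/def2-TZVP, which on the same geometries gives 12.6 kcal/mol.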